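Which bonds have to be made and broken in `[BH3-:3][NH3+:5].C[C:7](C)=[N:8]c1ccoc1>>[BH2:3][NH2:5].C[CH:7](C)[NH:8]c1ccoc1`? As drawn, from left to right, this step is a transfer of two hydrogens from an amine borane to an imine. Read the labels and you can name them: H5-N8 forms and H3-C7 forms, while H5-N5 breaks and B3-H3 breaks. Where does each hydrogen start? H3 is one of the three hydrogens on boron B3, and H5 is one of the three on nitrogen N5. And what happens to the link between the two atoms that receive them? C7-N8 drops to a single bond. What sits at those two atoms? C7 carries two methyl groups, and N8 carries a furan ring, a five-membered ring with one oxygen, attached through a carbon that has no bond to that oxygen. What do you have on the product side? Again two molecules. From the amine borane comes `[BH2:3][NH2:5]`, with B3 and N5 each short of one hydrogen. From the imine comes the secondary amine `C[CH:7](C)[NH:8]c1ccoc1`, in which C7 is the central carbon of an isopropyl group. What about formal charges? In the amine borane, B3 has a formal negative charge and N5 a formal positive one; on the product side, both atoms are drawn without a charge.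

In this class two molecules become two others; both reaction energies are differences between the separate, relaxed molecules of the two sides, product side less reactant side; geometries, harmonic frequencies and energies are all computed at B3LYP-D3(BJ)/def2-SVP in the gas phase; 298.15 K, every species an ideal gas at 1 atm. The electronic reaction energy of this step, -27.4 kcal/mol, becomes -25.3 kcal/mol in free energy: the correction amounts to +2.1 kcal/mol. By itself the entropy term is +0.6 kcal/mol: no molecule is gained or lost, so little free motion is traded for vibration or back; the rest of the correction, +1.5 kcal/mol, is zero-point energy and thermal enthalpy. Over 2,071 computed steps of every class in which two molecules become two others (up to 23 non-hydrogen atoms), around a median of +1.9 kcal/mol, four in five of the corrections lie from +0.1 kcal/mol to +3.7 kcal/mol; for a step whose class is not counted, that gives: electronic reaction energy plus 1.9 kcal/mol, margin 1.8 kcal/mol. A step run backwards has the opposite correction, though, so that estimate holds only for steps like those counted. The 127 steps counted for this class have their median correction at +1.8 kcal/mol, and four in five of the corrections lie between +1.1 kcal/mol and +2.8 kcal/mol; this step's own correction lies inside that range. On a further step of the class the estimate of the reaction energy in free energy is its electronic reaction energy plus 1.8 kcal/mol, give or take 1.0 kcal/mol (how far that range reaches from its median); the two margins come from how far the corrections scatter; the error of the level itself is in neither. On this step the coarser rule gives -25.5 kcal/mol against -25.3 kcal/mol computed: 0.2 kcal/mol apart, inside the coarser rule's margin of 1.8 kcal/mol. With the class's median instead, -27.4 kcal/mol plus 1.8 kcal/mol makes -25.6 kcal/mol, 0.3 kcal/mol away from the computed -25.3 kcal/mol, inside the class's margin of 1.0 kcal/mol; of the two the rule by the count of molecules lands nearer.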